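`C=CC(=O)Nc1cccc(-n2c(-c3nc(-c4cn[n:7]([CH:8]5[CH2:2][CH2:5][N:1]([CH:3](C)C)[CH2:6][CH2:4]5)c4)cnc3N)nc3ccccc32)c1`

The atoms C4-C6-N1-C5-C2-C8 form the saturated ring that moves in `C=CC(=O)Nc1cccc(-n2c(-c3nc(-c4cn[n:7]([CH:8]5[CH2:2][CH2:5][N:1]([CH:3](C)C)[CH2:6][CH2:4]5)c4)cnc3N)nc3ccccc32)c1`. N1 is the ring nitrogen, flanked by C5 and C6, and it carries an isopropyl group through its methine carbon C3. C8 stands opposite N1 across the ring, flanked by C2 and C4, and it is bonded to N7 of a pyrazole ring. That pyrazole leads through one of its carbons to an aminopyrazine, and the pyrazine is attached to a benzimidazole. The benzimidazole nitrogen bears a phenyl ring, and an acrylamide group sits at the meta position of that phenyl ring. This long aromatic arm hangs from C8, while the isopropyl group occupies the far end of the ring.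

The step is a piperidine ring moving out of its chair. The motion begins from a defined arrangement of these groups, and every bond in the molecule stays in place throughout. The source of both geometries and energies is a neural network potential named OrbMol v2. The chair is the one in which C3 on N1 is equatorial and N7 on C8 is equatorial.

The drawing leaves several matters open. What shape does the ring reach when it leaves this arrangement? How far does its puckering change along the way? Does N1 stay pyramidal, or does it open out as the ring moves? What energy does the passage cost, and what part of it remains at the end?

A chair stands at the start and a boat-like form at the end. The potential imitates ωB97M-V in def2-TZVPD. The ring's puckering amplitude moves from 0.58 Å through 0.59 Å at the saddle to 0.71 Å. In the chair the angle sum at N1 is about 340°, at the transition state 350°, in the boat-like form about 345°.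

Energies are gas-phase electronic energy, counted from the starting minimum. The ring crosses a 13.2 kcal/mol barrier on its way out of the chair. One starting conformer stands behind the barrier. The step ends 10.8 kcal/mol above its start, and the boat-like form then faces 2.4 kcal/mol for the reverse step. Other ways out of this chair, and the other chair, were not computed.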